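`Clc1ccc(/[CH:4]=[CH:7]/[CH2:9][B:8]2OCCO2)cc1`

B8-C4 has to be made and B8-C9 has to be broken in this reaction: `Clc1ccc(/[CH:4]=[CH:7]/[CH2:9][B:8]2OCCO2)cc1>>Clc1ccc([C@H:4]([CH:7]=[CH2:9])[B:8]2OCCO2)cc1`. As drawn, from left to right, this step is a 1,3-borotropic shift of an allylboron compound.

The reactant has a chain of three carbons, C4, C7 and C9. At one end of the chain, C9 is a methylene carbon carrying the boron atom B8. In the middle, C7 carries one hydrogen. At the other end, C4 carries one hydrogen and a benzene ring, and that ring has a chlorine atom para to the chain. The double bond of the reactant lies between C4 and C7, and it is drawn trans, with the aryl ring on C4 and C9 on C7 across from each other. C4 is not a stereocentre in the reactant. B8 has three neighbours: C9 and two oxygen atoms. A two-carbon bridge ties these oxygens together, and this closes a five-membered ring of B8, the two oxygens and the two bridge carbons, a cyclic boronic ester. Every bond of that ring is drawn alike on both sides of the reaction, and the same goes for the chlorinated benzene ring. Neither structure has a formal charge, and the two are isomers.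

Across the reaction, C9-C7 rises to a double bond and C7-C4 drops to a single bond. In the product, C4 is a stereocentre bearing the aryl ring, one hydrogen, B8 and C7, while C9 is the terminal methylene of a new vinyl group.

Barriers from the reactant at its lowest located minimum, in electronic energy, in the gas phase, on geometries optimised at B3LYP-D3(BJ)/def2-SVP. This step's barrier is 42.0 kcal/mol at B3LYP-D3(BJ)/def2-SVP and 44.3 kcal/mol at B3LYP-D3(BJ)/def2-TZVP: it moves by +2.3 kcal/mol. In its class, 49 steps computed alike, the same change comes to +2.2 kcal/mol in the median and to between +1.6 kcal/mol and +2.6 kcal/mol in eight of ten: this step lies inside that span. The barrier at B3LYP-D3(BJ)/def2-SVP with the class's median added came within 0.6 kcal/mol of the barrier at B3LYP-D3(BJ)/def2-TZVP in eight of ten or more of these steps: allow for as much on a next step of the class. On this step itself 42.0 kcal/mol with the median added gives 44.2 kcal/mol, 0.1 kcal/mol from the 44.3 kcal/mol at B3LYP-D3(BJ)/def2-TZVP: within that allowance; without the median added the miss is 2.3 kcal/mol; this step is one of the 49 steps counted.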